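Groups on the reacting atoms, straight from the drawing of `C=[CH2:5].C[C:9](=O)[NH2:4]>>C[CH:9]=O.C=[CH:5][NH2:4]`: C9 carries a methyl group, a carbonyl oxygen and the amino nitrogen N4, and C5 carries H5, a second hydrogen and a double bond to a methylene end. A carbon-hydrogen bond forms, a carbon-nitrogen bond forms, a carbon-hydrogen bond breaks and a carbon-nitrogen bond breaks: this step and the other members of its class, steps that start from two molecules, taken from a public data set and computed anew, share this pattern of bonds. For the class it counts which bonds change and which of them share an atom, nothing else in the molecules; no member has more than 9 non-hydrogen atoms. The alkene `C=[CH2:5]` is ethene, with hydrogens alone around its double bond, and H5 is one of its four hydrogens. The amide `C[C:9]([NH2:4])=O` is acetamide, with two hydrogens on N4. Neither molecule has a ring as drawn, and neither carries a formal charge. H5 leaves C5 for C9: C5-H5 breaks and C9-H5 forms. N4 leaves C9 for C5: C9-N4 breaks and N4-C5 forms. All four changes belong to the same step, and at the saddle point C5, H5, C9 and N4 make up a ring of four atoms. New in the products: C9 now bears the former H5 as an aldehyde hydrogen, in acetaldehyde, `CC=O`, and C5 now bears the amino group, in vinylamine, `C=CN`. Both barriers are electronic energies in the gas phase, counted from the separated molecules, on geometries from B3LYP-D3(BJ)/def2-SVP. +1.4 kcal/mol: by so much this step's barrier moves from M06-2X/def2-TZVP, 83.9 kcal/mol, to ωB97M-V/def2-TZVP, 85.3 kcal/mol. In its class, 60 steps computed alike, the same change comes to +1.0 kcal/mol in the median and to between -0.5 kcal/mol and +1.5 kcal/mol in eight of ten: this step lies inside that span. The class moves by +1.0 kcal/mol in the median, by less than its allowance; on a single step the median may help or not; what carries over to a next step computed alike is the barrier at M06-2X/def2-TZVP plus the class's median, with an allowance of 1.5 kcal/mol, as an estimate of the barrier at ωB97M-V/def2-TZVP: of the steps counted, eight of ten or more bear that out. Taken as it is, this step's barrier at M06-2X/def2-TZVP misses the one at ωB97M-V/def2-TZVP by 1.4 kcal/mol; the sum with the median, 84.9 kcal/mol, is 0.4 kcal/mol off, within the allowance. This step belongs to the 60 steps counted.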